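`CO[C-:5]([CH:7]=[CH2:6])[N+:4]#[C:1]C>>CO[C:5]1=[CH:7][CH2:6][C:1](C)=[N:4]1`

`CC(=O)c1ccc([C-:5]([CH:7]=[CH2:6])[N+:4]#[C:1]C)cc1>>CC(=O)c1ccc([C:5]2=[CH:7][CH2:6][C:1](C)=[N:4]2)cc1`

Read from left to right, both reactions drawn here are of one class: each is a 1,5-electrocyclisation of a C-vinyl nitrile ylide.

What stays the same in the methoxy member and the 4-acetylphenyl member is the reacting chain, five atoms long: C1, N4, C5, C7, C6. C1 carries a methyl group and is triple-bonded to N4, which bears the formal positive charge. N4 is singly bonded to C5, which bears the formal negative charge. C5 also carries the vinyl group, with C7 doubly bonded to the terminal methylene carbon C6. The two ends of the chain are C1 and C6. One bond forms, C1-C6, and none breaks, so the chain closes on itself. In the same step C5-C7 rises to a double bond and C7-C6 drops to a single bond. The product draws a double bond between C1 and N4, where the reactant draws a triple bond. C6 ends up as a ring methylene carbon. Each product is a neutral five-membered ring with one nitrogen.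

The one change is the group on C5. In the methoxy member it is a methoxy group, bonded to C5 through oxygen. In the 4-acetylphenyl member it is a benzene ring bonded to C5 through one ring carbon, with an acetyl group on the ring carbon opposite. C5 is the middle atom of the chain, two bonds from C1 on one side and two bonds from C6 on the other. The group stays on C5 in the product, neither on nor next to an end of the new bond.

Either member's barrier starts from the reactant at its lowest located minimum; gaps of 1.0 kcal/mol or less are left uncalled; the energies at both levels rest on the geometries optimised at B3LYP-D3(BJ)/def2-SVP; all barriers here are electronic energies in the gas phase.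

At B3LYP/def2-SVP, the methoxy member has a barrier of 11.2 kcal/mol and the 4-acetylphenyl member one of 12.5 kcal/mol: the methoxy member has the lower barrier, by 1.3 kcal/mol.

The barriers at B3LYP-D3(BJ)/def2-SVP are 10.1 kcal/mol for the methoxy member and 11.7 kcal/mol for the 4-acetylphenyl member; the gap is 1.6 kcal/mol, and the lower barrier is the methoxy member's.

Set against B3LYP/def2-SVP, B3LYP-D3(BJ)/def2-SVP moves the methoxy member's barrier by -1.1 kcal/mol and the 4-acetylphenyl member's by -0.8 kcal/mol: the gap (the 4-acetylphenyl member's barrier less the methoxy member's) goes from +1.3 kcal/mol to +1.6 kcal/mol and so moves by 0.3 kcal/mol.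

Across 112 counted pairs of 98 reactions in this class, the same change of level moves a barrier by 1.1 kcal/mol in the median and a pair's gap by 0.4 kcal/mol, sizes without sign; eight of ten gaps move by 0.8 kcal/mol or less; where the gap is called at B3LYP/def2-SVP, in 61 pairs, the order holds at B3LYP-D3(BJ)/def2-SVP in 47, turns in none and is too close to call in 14; this pair is among those counted.

For a further pair of this class, carry the gap over from B3LYP/def2-SVP to B3LYP-D3(BJ)/def2-SVP unchanged and allow 0.8 kcal/mol, which covers eight cases of ten; a barrier by itself moves by 1.1 kcal/mol in the median, at least twice as far as a gap (0.4 kcal/mol); these numbers are on the change of level alone, not on how true either level is.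

The gap of this pair moves by 0.3 kcal/mol, which lies within the 0.8 kcal/mol that covers eight cases of ten; the methoxy member has the lower barrier at B3LYP/def2-SVP and at B3LYP-D3(BJ)/def2-SVP alike: the order holds.

How often such an estimate holds was counted on some computed cases of the class; for further cases it may hold less often.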